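How high is the barrier of this methyl transfer from oxygen to nitrogen, and what margin do I keep on a further step of its kind?

Begin with the drawing, `C[NH:4][O:5][CH3:1]>>C[NH+:4]([O-:5])[CH3:1]`. What changes in this step is this: a carbon-nitrogen bond forms and a carbon-oxygen bond breaks; the class of this step holds steps that start from one molecule, taken from two public data sets and computed anew, that share one pattern of such changes with it. The class takes in which changing bonds share an atom and leaves out all else in a structure; in size the members go up to 10 non-hydrogen atoms.

Now read the groups off the reactant. It is a hydroxylamine, an open chain of four heavy atoms with a nitrogen-oxygen bond at its centre. N4 bears a methyl group and one hydrogen besides O5. O5 bears no hydrogen; its second neighbour is C1, the carbon of a methyl group with three hydrogens. C1 stands two bonds from N4 in the reactant, with O5 between them. The reacting atoms are three, C1, N4 and O5, and C1 is the atom that the two changing bonds share. C1-O5 breaks and C1-N4 forms in the same step. The new bond in the product is C1-N4. N4 now bears two methyl groups, one hydrogen and O5, four bonds in all, and carries a formal positive charge. O5 is left bonded to N4 alone and carries a formal negative charge.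

One level throughout, B3LYP-D3(BJ)/def2-SVP, gas phase, geometries and harmonic frequencies included; in this class one molecule passes through the saddle point; each barrier is taken from the minimum at the reactant end of the path. No vibration is ever at rest; what all of them keep at absolute zero is the zero-point energy, and its change enters the barrier. -1.9 kcal/mol: that is the correction of this step, whose barrier is 77.2 kcal/mol in electronic energy and 75.3 kcal/mol with zero-point energy. 111 of this class's steps give a median correction of -1.9 kcal/mol; their middle four fifths span -2.2 kcal/mol to -1.4 kcal/mol; the step told here lies inside that range. Taking 1.9 kcal/mol off the electronic barrier of each of these steps gave the one with zero-point energy to within 0.5 kcal/mol in at least four cases in five: the margin to keep. 77.2 kcal/mol less 1.9 kcal/mol leaves 75.3 kcal/mol; computed: 75.3 kcal/mol; the gap, 0.0 kcal/mol, lies inside the margin.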